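I start with the drawing: `c1coc([C:4]#[CH:8])c1.C1CO[BH:1]O1>>c1coc([C:4](=[CH2:8])[B:1]2OCCO2)c1`. C4 carries a furan ring. That ring has five atoms, one of them oxygen. C8 is the end of the alkyne and bears one hydrogen. B1 carries H1 and two oxygens. Those oxygens belong to a ring of five atoms, closed by two methylene carbons. Two bonds form, C4-B1 and C8-H1, and one breaks, B1-H1. C4-C8 is drawn triple on the left and double on the right.

The step drawn here, read from left to right, is a hydroboration of an alkyne by a free monomeric borane, boron and hydrogen adding to one side over four centres.

So one saddle point stands between the two ends. What do I call its barrier? Which kind of energy do I quote? From which zero do I count? I fix a convention before I answer: unless the sentence names something else, read every energy as electronic energy at ωB97M-V/def2-TZVP on geometries from B3LYP-D3(BJ)/def2-SVP in the gas phase and every barrier as measured from the separated molecules. On that footing the calculation gives a 34.0 kcal/mol barrier above the separated molecules, in electronic energy at ωB97M-V/def2-TZVP//B3LYP-D3(BJ)/def2-SVP in the gas phase.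

I go on to the next kind of energy, with the same separated molecules as zero. Zero-point energy enters, and the saddle point stands at a 34.1 kcal/mol barrier above the separated molecules, in electronic energy with zero-point energy at ωB97M-V/def2-TZVP//B3LYP-D3(BJ)/def2-SVP in the gas phase.

Enthalpy is my next stop. The enthalpy of activation is the difference in enthalpy between the saddle point and the starting molecules. For this step I write down a 33.7 kcal/mol barrier above the separated molecules, in enthalpy at ωB97M-V/def2-TZVP//B3LYP-D3(BJ)/def2-SVP in the gas phase.

What does free energy do? In the harmonic treatment I get a 46.1 kcal/mol barrier above the separated molecules, in free energy (harmonic, 1 atm) at ωB97M-V/def2-TZVP//B3LYP-D3(BJ)/def2-SVP in the gas phase. I change the treatment of the low modes and arrive at a 46.7 kcal/mol barrier above the separated molecules, in free energy (low modes after Grimme, 1 atm) at ωB97M-V/def2-TZVP//B3LYP-D3(BJ)/def2-SVP in the gas phase.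

The standard state is the last thing to change on this line. The harmonic value becomes a 44.2 kcal/mol barrier above the separated molecules, in free energy (harmonic, 1 M) at ωB97M-V/def2-TZVP//B3LYP-D3(BJ)/def2-SVP in the gas phase. With the low modes after Grimme I note a 44.8 kcal/mol barrier above the separated molecules, in free energy (low modes after Grimme, 1 M) at ωB97M-V/def2-TZVP//B3LYP-D3(BJ)/def2-SVP in the gas phase.

Now the zero itself. Two partners can start apart, or from the complex they form. I take the complex, and the same saddle point carries a 38.1 kcal/mol barrier above the complex of the two partners, in electronic energy at ωB97M-V/def2-TZVP//B3LYP-D3(BJ)/def2-SVP in the gas phase.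

How far apart do the two zeros lie on the geometry side? Counted from the complex of the two partners the barrier in electronic energy at B3LYP-D3(BJ)/def2-SVP in the gas phase is 6.2 kcal/mol higher than counted from the separated molecules. Keep basis-set superposition in mind: with a double-zeta basis, partners that sit close use each other's basis functions, so the complex and the saddle point both come out a few kcal/mol too low relative to the separated molecules.

Where does the step lead? The path has a reaction energy that comes to -45.2 kcal/mol between the minima at the two ends of the path, in electronic energy at ωB97M-V/def2-TZVP//B3LYP-D3(BJ)/def2-SVP in the gas phase. The calculation also finds a reaction energy that comes to -46.1 kcal/mol between the minima at the two ends of the path, in electronic energy at B3LYP-D3(BJ)/def2-SVP in the gas phase.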